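What changes between the two sides of this step, atom by atom?

Start with the groups on the reacting atoms in `C[c:1]1[n:7][n:10][cH:8][n:9][n:11]1.CC(=O)N(C)[CH:6]=[CH2:3]>>CC(=O)N(C)[C@H:6]1[C@@:1]2(C)[N:7]=[N:10][C@H:8]([N:9]=[N:11]2)[CH2:3]1`: C1 carries a methyl group, C8 a hydrogen, C6 a hydrogen and the amide nitrogen with its methyl and acetyl groups, and C3 two hydrogens. The step drawn here, read from left to right, is a Diels-Alder reaction of an azine with an alkene. The azine is `C[c:1]1[n:7][n:10][cH:8][n:9][n:11]1`, a six-membered ring of two carbons and four nitrogens, with C1 and C8 opposite each other, N7 and N10 between them on one side and N11 and N9 on the other. The alkene is `[CH2:3]=[CH:6]N(C)C(C)=O`, with its double bond between C6 and C3. The product, `CC(=O)N(C)[C@@H:6]1[CH2:3][C@H:8]2[N:9]=[N:11][C@:1]1(C)[N:7]=[N:10]2`, is a single bicyclic molecule. Two bonds form: C1-C6 joins the methyl-bearing carbon to the amide-bearing carbon, and C8-C3 joins the ring hydrogen's carbon to the methylene end. C6-C3 drops to a single bond. In the former azine ring, C1-N7, C1-N11, N9-C8 and N10-C8 each drop to a single bond, while N7-N10 and N11-N9 each rise to a double bond. C1 and C8 are now bridgeheads, linked by three two-atom bridges: N7 and N10, N11 and N9, C6 and C3.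

One set of geometries, optimised at B3LYP-D3(BJ)/def2-SVP, serves both levels; by reaction energy is meant the difference between the separate, relaxed molecules of the two sides; the energies are electronic, in the gas phase. This step's reaction energy reads -17.5 kcal/mol at M06-2X/def2-TZVP and -20.7 kcal/mol at ωB97M-V/def2-TZVP, a shift of -3.2 kcal/mol. Among the 586 steps counted for this class, the median shift is -3.1 kcal/mol and eight of ten fall between -3.7 kcal/mol and -2.6 kcal/mol; this step, one of those counted, lies inside that span. With a further step of this class in hand, the estimate of the reaction energy at ωB97M-V/def2-TZVP is the value at M06-2X/def2-TZVP less 3.1 kcal/mol, give or take 0.6 kcal/mol, that span's farthest reach from its median; what the margin covers is the shift's spread among the counted steps, not the error of either level. Applied to this step, the rule turns -17.5 kcal/mol into -20.6 kcal/mol (less 3.1 kcal/mol), against -20.7 kcal/mol at ωB97M-V/def2-TZVP; the difference, 0.1 kcal/mol, is inside the margin.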